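A: The first thought goes to the drawing itself: `N#CC[C:8](=[O:6])[SiH3:7]>>N#CC[C:8][O:6][SiH3:7]`.

B: What can be read off it?

A: On the left Si7 is bonded to C8, and on the right it is bonded to O6. C8 carries the cyanomethyl group on both sides. Si7-C8 breaks, Si7-O6 forms, and C8-O6 drops to a single bond. The step drawn here, read from left to right, is a 1,2-shift of silicon from carbon to oxygen in an acylsilane.

B: And the forecaster's picture of the path?

A: The forecaster pictured silicon bridging C8 and O6 in a cyclic arrangement. It reasoned that silicon would readily expand its coordination and take up electron density from a lone pair on the oxygen.

B: Where did it expect the transition state to lie along the path?

A: The forecaster expected the product carbene to be considerably less stable than the acylsilane, so the step should run uphill. It concluded that the transition state should be late and look like the product. It pictured the silicon-carbon bond as substantially stretched, and it pictured the silicon-oxygen bond as already well formed but still longer than a normal single bond.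

B: And the height of the barrier?

A: The forecaster judged that three things would count. It judged that the bridged arrangement would carry a cost of its own. It reasoned that forming the silicon-oxygen bond would offset the loss of the silicon-carbon bond, and it judged that making a carbene would add a further cost.

B: Does the side chain enter into that?

A: The forecaster reasoned that the cyanomethyl group would nudge the barrier slightly upward through its inductive pull. It expected that effect to stay mild.

B: Then to the calculation. How high is the climb?

A: What follows is free energy (harmonic, 1 M) at ωB97M-V/def2-TZVP on geometries from B3LYP-D3(BJ)/def2-SVP in the gas phase wherever nothing else is named, with each barrier counted from the minimum at the reactant end of the path. The calculation gives a barrier of 32.0 kcal/mol in free energy (harmonic, 1 M) above the minimum at the reactant end of the path at ωB97M-V/def2-TZVP//B3LYP-D3(BJ)/def2-SVP in the gas phase. The blind forecast of 31.0 kcal/mol for the barrier in free energy (harmonic, 1 M) above the minimum at the reactant end of the path at ωB97M-V/def2-TZVP//B3LYP-D3(BJ)/def2-SVP in the gas phase lies 1.0 kcal/mol under the calculated value and counts as a hit.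

B: And the product end?

A: The step carries a 27.4 kcal/mol reaction energy in free energy (harmonic, 1 M) between the minima at the two ends of the path at ωB97M-V/def2-TZVP//B3LYP-D3(BJ)/def2-SVP in the gas phase.

B: What does the saddle point look like in its vibrations?

A: The optimised structure has a single imaginary frequency of 192i cm-1. Si7-O6 makes up 41% of the stretching of the two forming and breaking bonds in the imaginary mode, and Si7-C8 makes up 59% of the stretching of the two forming and breaking bonds in the imaginary mode.

B: Take the forming bond. Where does it stand?

A: The saddle point of the path has an Si7-O6 distance of 1.86 Å at the transition state. The forecast of 1.90 Å for Si7-O6 is 0.04 Å longer than the calculated value and counts as a hit. Next comes an Si7-O6 distance of 1.74 Å at the product end of the path.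

B: And the bond that breaks?

A: The reactant has an Si7-C8 distance of 1.95 Å at the reactant end of the path. The optimised saddle point has an Si7-C8 distance of 2.05 Å at the transition state. Concerning this distance, the forecast of 2.15 Å for Si7-C8 is 0.10 Å longer than the calculated value and counts as a hit.

B: What do the atoms carry along the way?

A: By bond order is meant the Wiberg bond order in the IAO basis, by charge the IAO charge, at B3LYP-D3(BJ)/def2-SVP. For silicon the computed values are Si7 with a charge of 0.55 e at the reactant end of the path and then Si7 with a charge of 0.81 e at the transition state. Oxygen shows O6 with a charge of -0.35 e at the reactant end of the path and then O6 with a charge of -0.44 e at the transition state. Carbon shows C8 with a charge of 0.15 e at the reactant end of the path and then C8 with a charge of 0.08 e at the transition state.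

B: How far have the bonds come by then?

A: The computed structure shows Si7-O6 with a bond order of 0.41, Si7-C8 with a bond order of 0.49 and C8-O6 with a bond order of 1.64. Si7-O6 stands at 58% of its change in bond order, and Si7-C8 stands at 48% of its change in bond order. On average the two forming and breaking bonds stand at 53% of their change in bond order.

B: So what kind of transition state is this?

A: The blind forecast that the transition state would be late does not hold: this is a central transition state.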